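`Br[C:8]1=[CH:5][CH2:4][CH2:9]1>>Br[C:8]([CH:5]=[CH2:4])=[CH2:9]`

`CC(C)(C)[C:8]1=[CH:5][CH2:4][CH2:9]1>>CC(C)(C)[C:8]([CH:5]=[CH2:4])=[CH2:9]`

The two reactions drawn here belong to one class: read from left to right, each is an electrocyclic ring opening of a cyclobutene.

The two structures differ at one position: C8 carries a bromine atom in the bromo member and a tert-butyl group in the tert-butyl member. Each reactant is a cyclobutene, a four-membered carbon ring with one double bond. Its ring atoms are C4, C5, C8 and C9, with the double bond between C5 and C8, and with C4 and C9 as methylene carbons. In both reactions, as drawn, the ring bond C4-C9 breaks and no bond forms. C5-C8 drops to a single bond, C4-C5 rises to a double bond, and C8-C9 rises to a double bond. The changed group stands on C8, which is next to C9, an end of the breaking bond. C8 is also an end of C5-C8 and of C8-C9. Each product is an open-chain diene, C4=C5 joined to C8=C9, with the group on the inner carbon C8.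

Both members' barriers are counted from the reactant at its lowest located minimum; both kinds of energy are computed on one set of geometries, optimised at B3LYP-D3(BJ)/def2-SVP, with the harmonic frequencies from there; the numbers compared are barriers at B3LYP-D3(BJ)/def2-SVP in the gas phase; at 1.0 kcal/mol or less a gap counts as too close to call; the zero-point-corrected energy is the electronic energy plus the zero-point energy of the harmonic vibrations.

The barriers in electronic energy are 35.5 kcal/mol for the bromo member and 36.9 kcal/mol for the tert-butyl member: the bromo member has the lower barrier, by 1.4 kcal/mol.

The bromo member's barrier stands at 33.6 kcal/mol and the tert-butyl member's at 35.1 kcal/mol in the zero-point-corrected energy; the bromo member's is the lower by 1.5 kcal/mol.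

Between electronic energy and the zero-point-corrected energy the two barriers move by -1.9 kcal/mol (the bromo member) and -1.8 kcal/mol (the tert-butyl member); the tert-butyl member's barrier less the bromo member's makes a gap of +1.4 kcal/mol before the change and of +1.5 kcal/mol after, a move of 0.1 kcal/mol.

Over 177 counted pairs, made of 120 reactions of this class, a single barrier moves by a median of 1.8 kcal/mol, the gap of a pair by a median of 0.1 kcal/mol, signs left aside; eight of ten gaps stay within 0.3 kcal/mol; where the gap is called in electronic energy, in 110 pairs, the order holds in the zero-point-corrected energy in 109, turns in none and is too close to call in 1; this pair is among those counted.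

As for a further pair of this class, the gap in the zero-point-corrected energy is usually found within 0.3 kcal/mol of the gap in electronic energy; a single barrier is another matter: its median move, 1.8 kcal/mol, is at least twice the gap's, 0.1 kcal/mol; these numbers are on the change of the kind of energy alone, not on how true the harmonic treatment is.

For this pair the gap's move is 0.1 kcal/mol: within the 0.3 kcal/mol that covers eight cases of ten; and the order stands: the lower barrier is the bromo member's in electronic energy and in the zero-point-corrected energy.

How often such an estimate holds was counted on some computed cases of the class; for further cases it may hold less often.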